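At the reactant end two molecules lie side by side with all their bonds as drawn. One is `CC[C:2]#[N+:3][CH2-:4]`, a chain in which the ethyl-bearing carbon C2 is triply bonded to the positively charged N3, and N3 is joined to the methylene carbon C4, which carries the negative formal charge. The other is `CC(=O)[C:6]#[CH:8]`, an alkyne whose inner carbon C6 bears the acetyl group and whose outer carbon C8 bears a hydrogen.

The product is `CC[C:2]1=[N:3][CH2:4][CH:8]=[C:6]1C(C)=O`. In it C2 is joined to C6 and C4 is joined to C8, so a ring of five atoms has closed. C2-C6 forms and C4-C8 forms. The bond C6-C8, drawn triple in the alkyne, is drawn double in the ring. N3 has become a neutral ring nitrogen, doubly bonded to C2 and singly bonded to C4.

That leaves several things open. Where do the four carbon atoms stand at the start of the stretch in which the bonds change? How high is the barrier, and where on the path does the transition state lie? Do the two new bonds change at one time, or in a sequence? And what does the ring look like at the product end?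

Two conventions are needed to speak of any of this. For the bonds, by bond order is meant the Wiberg bond order in the IAO basis, by charge the IAO charge. For the heights along the path, energies are given in electronic energy at B3LYP-D3(BJ)/def2-SVP in the gas phase, unless something else is named, and a barrier is counted from the complex of the two partners.

The place to look at the outset is the pair of gaps between the two molecules, one at the ethyl-bearing carbon and one at the methylene end. In the calculation, 3% into the stretch of the path in which the bonds change, the electronic energy at B3LYP-D3(BJ)/def2-SVP in the gas phase stands at 2.5 kcal/mol above the complex of the two partners; C2-C6 is 2.73 Å long (bond order 0.04), C4-C8 is 2.81 Å long (0.09).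

How high is the top of the path? The climb comes out as a barrier of 4.3 kcal/mol in electronic energy above the complex of the two partners at B3LYP-D3(BJ)/def2-SVP in the gas phase. Energies recomputed on the same geometries yield a barrier of 5.6 kcal/mol in electronic energy above the complex of the two partners at ωB97M-V/def2-TZVP//B3LYP-D3(BJ)/def2-SVP in the gas phase.

Where on the path is that top? According to the computed path, the transition state comes at 23% of the stretch of the path in which the bonds change. In terms of the bonds themselves, judged by how far the bond changes have come, the transition state is early.

Next comes the question of sequence. The two ends of the alkyne are different, one carrying the acetyl group and the other a hydrogen, and the two ends of the three-atom chain are different as well. As for the two new bonds, along the path C4-C8 changes before C2-C6. The profile itself has a plain form: the path has a single stage.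

What remains is the product end, where the thing to look at is the closed ring and its two new carbon-carbon links. There, 98% into the stretch of the path in which the bonds change, the electronic energy at B3LYP-D3(BJ)/def2-SVP in the gas phase stands at 68.8 kcal/mol below the complex of the two partners; C2-C6 is 1.63 Å long (bond order 0.95), C4-C8 is 1.52 Å long (1.01).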